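I start with what is drawn. The first molecule is `COC(=O)[C:9](C#N)=[N+:3]=[N-:4]`. C9 carries a methyl ester group and a cyano group. C9 is also joined to N3, and N3 to the terminal N4. N3 is drawn with a positive formal charge, N4 with a negative one.

The second molecule is `OC[C:5]#[CH:6]`. C5 and C6 share a triple bond. C5 bears a hydroxymethyl group. C6 bears only a hydrogen.

The product is `COC(=O)[C@:9]1(C#N)[N:3]=[N:4][C:5](CO)=[CH:6]1`. I trace its ring: C9, N3, N4, C5, C6, and back to C9. Five atoms. So I can write down the bond changes. C9-C6 forms. N4-C5 forms. C9-N3 drops to a single bond. In the alkyne, C6-C5 drops to a double bond. The ester and the cyano group stay on C9, which now has four different neighbours. The hydroxymethyl group stays on C5, next to N4.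

Now my questions. How high is the barrier? Where on the path does the transition state lie? Do the bonds change in one go or in separate stages? How long are the two new bonds at the points I look at?

I need conventions before any number. For the energies, the level is B3LYP-D3(BJ)/def2-SVP in the gas phase and the energies are given in electronic energy, unless something else is named; a barrier is counted from the complex of the two partners. For the bonds, by bond order is meant the Wiberg bond order in the IAO basis.

I walk from the reactant end. I stop at one point and look at the two gaps, from C9 to C6 and from N4 to C5. In the calculation, 26% into the stretch of the path in which the bonds change, the electronic energy at B3LYP-D3(BJ)/def2-SVP in the gas phase stands at 27.1 kcal/mol above the complex of the two partners; C9-C6 is 2.32 Å long (bond order 0.20), N4-C5 is 2.27 Å long (0.21).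

Next I look for the top. Where is it? By the computed path, the transition state lies at 35% of the stretch of the path in which the bonds change. I also take the verdict on its position: judged by how far the bond changes have come, the transition state is early. The reacting atoms form a ring of five atoms there, and the ester carbonyl group is s-trans to the C9-N3 bond.

How high is the top? For the path itself the calculation finds a barrier in electronic energy above the complex of the two partners at B3LYP-D3(BJ)/def2-SVP in the gas phase that comes to 28.3 kcal/mol. I set a second energy right beside it, on the same geometry: a barrier in electronic energy above the complex of the two partners at ωB97M-V/def2-TZVP//B3LYP-D3(BJ)/def2-SVP in the gas phase that comes to 28.2 kcal/mol.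

Then the question of stages. Here along the path the bonds change in one stage. I look at each new bond by itself. For the carbon-carbon bond, C9-C6 reaches half of its change at 49% of the stretch of the path in which the bonds change. For the nitrogen-carbon bond, N4-C5 reaches half of its change at 52% of that stretch.

What remains is the product end. There I look at the closed ring and at the same two bonds once more. At that end of the computed path, 100% into the stretch of the path in which the bonds change, the electronic energy at B3LYP-D3(BJ)/def2-SVP in the gas phase stands at 17.8 kcal/mol below the complex of the two partners; C9-C6 is 1.56 Å long (bond order 0.95), N4-C5 is 1.51 Å long (1.00).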